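I have one step in front of me: `[N-:3]=[N+:2]=[O:9].C/[CH:6]=[CH:7]/OC(F)(F)F>>C[C@@H:6]1[N:3]=[N:2][O:9][C@H:7]1OC(F)(F)F`. The forecaster thought this linear triatomic would be a sluggish dipole. It reasoned that little dipole character would be available in so strongly bound a molecule.

As drawn, from left to right, this step is a 1,3-dipolar cycloaddition of nitrous oxide to an alkene.

Partner A is `[N-:3]=[N+:2]=[O:9]`, which bears N2, N3 and O9, and partner B is `C/[CH:6]=[CH:7]/OC(F)(F)F`, which bears C6 and C7. I read the structures now. N3 is the terminal nitrogen of partner A, N2 is its central nitrogen and O9 is its oxygen end. C6 carries the methyl group. C7 carries the trifluoromethoxy group. Two bonds form: O9-C7 and N3-C6. The ring then closes with five atoms: C6, N3, N2, O9 and C7. O9-N2 drops to a single bond. C7-C6 drops to a single bond. The drawing is settled, and I commit to it.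

Back to the forecaster. The forecaster reasoned that bending partner A toward the ring geometry would cost a great deal. It expected that reluctance to decide the barrier. It also expected an entropy penalty on top of the electronic barrier. The forecaster reasoned that N3 was the larger, softer end and that C6 carried only a methyl group, so N3-C6 should be the shorter forming bond. It expected O9-C7 to stay longer at a carbon already bearing an oxygen substituent. The forecaster reasoned that the demanding bend would pull the transition state toward the product side. It concluded that the transition state would be central.

Now I turn to the calculation, one question at a time. I note each answer and move on. What kind of path is it? The path runs in one stage. The saddle point carries a single imaginary frequency of 479i cm-1. How is that motion shared? Of the stretching of the two forming bonds in the imaginary mode, N3-C6 makes up 59%, and of the stretching of the two forming bonds in the imaginary mode, O9-C7 makes up 41%.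

Now the lengths. I start with the nitrogen end. My yardstick is N3-C6 measuring 1.47 Å at the product end of the path. Next comes N3-C6 measuring 1.98 Å at the transition state. The forecast of 2.05 Å for N3-C6 was 0.07 Å too long, which counts as a hit.

The oxygen end is my next stop. Its yardstick is O9-C7 measuring 1.40 Å at the product end of the path. Next I read O9-C7 measuring 2.11 Å at the transition state. The forecast of 2.25 Å for O9-C7 was 0.14 Å too long, which counts as a hit.

How far have the bonds come? I need a measure for that. Bond orders are Wiberg bond orders in the IAO basis and charges are IAO charges, at B3LYP-D3(BJ)/def2-SVP. I compare the two forming bonds. The bond order of N3-C6 at the transition state, 0.45, is larger than that of O9-C7, 0.31. The bonds inside the partners carry an O9-N2 bond order of 1.38 at the transition state, a C7-C6 bond order of 1.42 and an N3-N2 bond order of 2.07. As a share of the whole change, N3-C6 stands at 47% of its change in bond order, and O9-C7 stands at 31% of its change in bond order. On average the two forming bonds stand at 39% of their change in bond order. The blind forecast that the transition state would be central does not hold: this is an early transition state. As for the sequence, along the path N3-C6 changes before O9-C7.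

Charge moves between the partners too. Partner A has taken up 0.18 e of charge at the transition state, and partner B has given up 0.18 e of charge at the transition state. I pair each carbon with its own starting value. C7 shows 0.03 e on C7 at the reactant end of the path and 0.10 e on C7 at the transition state. C6 shows -0.18 e on C6 at the reactant end of the path and -0.15 e on C6 at the transition state.

I have reached the energies, and I fix the convention. Unless something else is named, barriers are counted from the separated molecules and given in free energy (low modes after Grimme, 1 atm), in the gas phase, at ωB97M-V/def2-TZVP//B3LYP-D3(BJ)/def2-SVP. I begin with the parts of the barrier. The 36.4 kcal/mol of electronic energy to distort partner A, the 11.6 kcal/mol of electronic energy to distort partner B and the electronic interaction energy of -22.1 kcal/mol between them add up to the barrier of 25.9 kcal/mol in electronic energy above the separated molecules at B3LYP-D3(BJ)/def2-SVP in the gas phase. I set the two partners side by side. The electronic distortion energy of partner B at B3LYP-D3(BJ)/def2-SVP in the gas phase, 11.6 kcal/mol, is smaller than that of partner A, 36.4 kcal/mol. One continuum medium comes next. Going from the gas phase to the SMD (solvation model based on density) continuum model of acetonitrile at B3LYP-D3(BJ)/def2-SVP, in electronic energy, lowers the barrier, counted from the separated molecules, by 1.6 kcal/mol. What does the whole step deliver? The calculation gives a reaction energy that comes to -2.2 kcal/mol between the separate, relaxed molecules of the two sides, in free energy (low modes after Grimme, 1 atm) at ωB97M-V/def2-TZVP//B3LYP-D3(BJ)/def2-SVP in the gas phase.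

Last comes the climb itself. With the saddle point and the minima on both sides kept as optimised at B3LYP-D3(BJ)/def2-SVP, the barrier in free energy (low modes after Grimme, 1 atm) above the separated molecules in the gas phase comes to 38.7 kcal/mol at B3LYP-D3(BJ)/def2-SVP, 42.6 kcal/mol at B3LYP-D3(BJ)/def2-TZVP, 39.2 kcal/mol at PBE0-D3(BJ)/def2-SVP, 44.3 kcal/mol at ωB97X-D/6-311+G(d,p) and 44.3 kcal/mol at ωB97M-V/def2-TZVP. The blind forecast of 34.5 kcal/mol for the barrier in free energy (low modes after Grimme, 1 atm) above the separated molecules at ωB97M-V/def2-TZVP//B3LYP-D3(BJ)/def2-SVP in the gas phase was 9.8 kcal/mol too low.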